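Take the reaction as drawn: `C[C:5]1=[CH:7][C:9](=[O:1])[N:6](C)C1>>C[C@@:5]1([CH:7]=[C:9]=[O:1])C[N:6]1C`. What sits on the reacting atoms? N6 carries a methyl group, C5 carries another, and an unlabelled methylene group bridges these two atoms. C9 bears the carbonyl oxygen O1, and C7 bears one hydrogen. Count around the ring of the reactant and you get five atoms: C5, C7, C9, N6 and the methylene carbon. So this molecule is a lactam, with its amide link between N6 and C9 and a carbon-carbon double bond between C5 and C7. What is called its class here: steps of two public data sets, computed anew, whose bonds form, break and change in order between the same elements and in the same pattern as this one's.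

What changes in this one molecule? N6-C5 forms and N6-C9 breaks, so the nitrogen exchanges C9 for C5 as a bonding partner. C5-C7 drops to a single bond, and C9-C7 rises to a double bond. Are any formal charges drawn? None, on either side. Does a hydrogen change its place? No: the hydrogen on C7 stays there, and the methyl groups stay on N6 and C5. And the saddle point? There, four of the five labelled atoms form a ring, and C9-O1 lies outside it.

What is new in the product? You now have a three-membered ring, an aziridine, made of N6, C5 and the methylene carbon. C5 bears its methyl group and a ketene chain, and it is drawn as a stereocentre. In that chain, C9 has double bonds to C7 and to O1.

Counted from the minimum at the reactant end of the path: electronic energies, gas phase, geometries from B3LYP-D3(BJ)/def2-SVP throughout. The barrier of this step: 80.6 kcal/mol at M06-2X/def2-TZVP; 80.3 kcal/mol at ωB97M-V/def2-TZVP; the move, -0.3 kcal/mol. The 181 steps of its class computed alike show -1.5 kcal/mol in the median for that change, eight of ten between -2.2 kcal/mol and -0.9 kcal/mol: this step lies over the upper end of that span. In eight of ten or more of these steps the class's median, added to the barrier at M06-2X/def2-TZVP, gave the barrier at ωB97M-V/def2-TZVP to within 0.7 kcal/mol: on a next step of the class computed alike allow for that much. On this step itself 80.6 kcal/mol with the median added gives 79.1 kcal/mol, 1.2 kcal/mol from the 80.3 kcal/mol at ωB97M-V/def2-TZVP: outside that allowance; with nothing added the two barriers lie 0.3 kcal/mol apart; this step is itself among the 181 steps counted.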